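Start with what sits on the reacting atoms in `[BH3-:8][NH3+:5].C/[N:3]=[CH:2]/CCC#N>>[BH2:8][NH2:5].C[NH:3][CH2:2]CCC#N`: B8 bears three hydrogens and a formal negative charge, N5 bears three hydrogens and a formal positive charge, N3 bears a methyl group, and C2 bears one hydrogen and a two-methylene chain ending in the cyano group. As drawn, from left to right, this step is a transfer of two hydrogens from an amine borane to an imine. The amine borane `[BH3-:8][NH3+:5]` is held by B8-N5, and the imine `C/[N:3]=[CH:2]/CCC#N` has a double bond at C2-N3. On the nitrogen side, H5-N5 breaks and H5-N3 forms. On the boron side, B8-H8 breaks and H8-C2 forms. C2-N3 drops to a single bond. In the secondary amine `C[NH:3][CH2:2]CCC#N`, N3 now bears the former H5, and C2 is a methylene carbon bearing the former H8. In `[BH2:8][NH2:5]`, B8 and N5 each bear two hydrogens, with no formal charges. Both barriers are electronic energies in the gas phase, counted from the separated molecules, on geometries from B3LYP-D3(BJ)/def2-SVP. At M06-2X/def2-TZVP this step's barrier is 10.9 kcal/mol, at ωB97M-V/def2-TZVP 12.6 kcal/mol: a move by +1.7 kcal/mol. In its class the 122 steps computed alike have a median move of +1.6 kcal/mol; eight of ten are found in the span from +0.9 kcal/mol to +2.1 kcal/mol: this step lies inside that span. Take the barrier at M06-2X/def2-TZVP of a next step computed alike and add the median of its class; the barrier at ωB97M-V/def2-TZVP should lie within 0.7 kcal/mol of that: eight of ten or more of the steps counted came within the allowance. Before anything is added, this step's two barriers stand 1.7 kcal/mol apart; with the median added the sum reads 12.5 kcal/mol and misses by 0.1 kcal/mol: within the allowance. This step is itself among the 122 steps counted.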